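The reaction as drawn is `c1cc(cc2c([C@]3([OH:4])C(Nc4ccc(cc43)F)=O)c[nH]c12)C.C[C:9]([n+:3]1ccn(C)c1)=O.O=C(C(C)C)[O-:1]>>c1c2c(cc(c1)C)c([C@]1(c3cc(F)ccc3NC1=O)[O:4][C:9](C)=O)c[nH]2.C(=O)([OH:1])C(C)C.Cn1c[n:3]cc1`. In the substrate, O4 carries H4 and stands on a ring carbon of the five-membered lactam. That carbon also bears the lactam carbonyl carbon, a carbon of the fluorinated benzene ring and the indole ring. In the acetyl methylimidazolium, the acetyl carbon C9 sits on ring nitrogen N3, which carries the formal positive charge. The isobutyrate carries its formal negative charge on O1. The products are the acetate ester at O4, the neutral acid with the former H4 on O1, and the neutral methylimidazole. O4-C9 forms and H4-O1 forms, while C9-N3 breaks and O4-H4 breaks. The reactant side holds one positive and one negative formal charge, and the product side holds none.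

The drawing shows an acyl transfer from an acyl imidazolium ion to an alcohol, with a carboxylate taking the proton.

The forecaster saw the drawings, the changing bonds, the method and what was asked, and no number. The forecaster reasoned that the lactam carbonyl and the aryl groups should make this hydroxyl more acidic than an ordinary tertiary alcohol. The forecaster expected the hydroxyl to give up its proton readily to the carboxylate. In the gas phase, the reactants should form a tightly bound ion pair. The forecaster judged the acetyl methylimidazolium to be a very potent acyl donor, and it reasoned that the loss of charge should be strongly downhill. The tertiary centre and the reorganisation of the ion pair should raise the barrier somewhat.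

For the transition state, the forecaster reasoned that O4 would need alkoxide character to add to C9. It concluded that the proton should be largely transferred, and that H4 should sit closer to O1 than to O4. The forecaster thought the carboxylate a comparatively strong base in the gas phase. The new O4-C9 bond should be well developed but long, since C9 should be so electrophilic that the transition state would come fairly early. The forecaster also reasoned that the groups on the tertiary centre would keep O4 from closing in fully.

The source of the energies and coordinates is a neural network potential, OrbMol v2. The potential approximates ωB97M-V/def2-TZVPD. A small network taught on like steps at the potential's target DFT level adjusted the electronic energies and left the geometries unchanged. Barriers are counted from the path's first minimum, as gas-phase electronic energy; at the reactant end the molecules lie together as a single complex.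

For the step as drawn, the calculation shows a barrier that comes to 8.7 kcal/mol. The blind forecast of 13.0 kcal/mol for the barrier proved 4.3 kcal/mol too high. The same step has an energy change of -11.1 kcal/mol between the path's two minima, with the products together as one complex. The barrier counts from one conformer and arrangement of the partners, and a lower one may exist.

The geometries come next. The reactant structure has C9-N3 measuring 1.44 Å at the start of the path and O4-H4 measuring 1.02 Å at the path's start. The product structure has an O4-C9 distance of 1.35 Å at the product end of the path and H4-O1 measuring 0.98 Å at the product end of the path. The bond orders are of Wiberg's kind, from GFN2-xTB.

At N3, the transition state has C9-N3 of length 1.50 Å in the transition state and a bond order of 0.85 for C9-N3. At the hydroxyl, the same structure has an O4-H4 separation of 1.44 Å at the saddle and a bond order of 0.18 for O4-H4. Between the alcohol oxygen and the acetyl carbon, the optimised saddle point shows a bond order of 0.32 for O4-C9 and O4-C9 measuring 2.00 Å in the transition state. The forecast of 1.75 Å for O4-C9 turned out 0.25 Å too short. The remaining bond joins the moving hydrogen to the carboxylate oxygen, with a bond order of 0.65 for H4-O1 and H4-O1 measuring 1.06 Å at the saddle point. The guess of 1.08 Å for H4-O1 lay 0.02 Å too long. Electronic energies contain no zero-point energy, while a hydrogen moves in this step. The drawing leaves out a hydrogen bond from the former H4 to a carbonyl oxygen (three bonds from O4), present at the end. At the end of this path the imidazole has left the carbon; a shallow tetrahedral adduct on the way is not ruled out at the reference level.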